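I start with what is drawn. One molecule is `[N-:5]=[N+:6]=[O:8]`, a chain of three atoms. N5 sits at one end and carries the negative formal charge. N6 sits in the middle and carries the positive one. O8 sits at the other end. The other molecule is `COC(=O)[C:7](CO)=[CH2:3]`. Its double bond joins C3 and C7. C3 is a methylene end, with two hydrogens and nothing else on it. C7 carries both substituents, the ester group and the hydroxymethyl group. So each molecule offers two different ends, and I can join them in two ways.

I take the two ways in turn. N5 can go to C7 while O8 goes to C3. That is the substituted carbon at nitrogen path, and it ends in `COC(=O)[C@:7]1(CO)[CH2:3][O:8][N:6]=[N:5]1`. Its new bonds are N5-C7 and O8-C3. Or N5 can go to C3 while O8 goes to C7. That is the substituted carbon at oxygen path, and it ends in `COC(=O)[C@:7]1(CO)[CH2:3][N:5]=[N:6][O:8]1`. Its new bonds are N5-C3 and O8-C7. Two bonds form on each path. C3-C7 drops to a single bond, and O8-N6 drops to a single bond. Both products are rings of five atoms, built from C3, C7, N5, N6 and O8. The two rings differ in one thing: which end of the chain is bonded to C7.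

Now I set down a blind forecast made from the structures alone. The forecaster reasoned that N5 would be the nucleophilic end and that O8 would be the poorly nucleophilic end, which is probably mistaken, as in nitrous oxide the oxygen is usually taken as the nucleophilic end. The forecaster thought that the ester group would drain density from the double bond and make C3 the electrophilic site. It reasoned that negative character would be best carried at C7. The forecaster expected that the bond to N5 would form first and be the more advanced one. That should bring N5 onto C3 and close O8 onto C7. The forecaster argued that the reverse orientation would put the short bond at the carbon with two substituents and leave negative character on C3 with nothing to stabilize it. The forecaster expected that the substituted carbon at oxygen path would have the lower barrier.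

Energies are given in electronic energy at ωB97M-V/def2-TZVP//B3LYP-D3(BJ)/def2-SVP in the gas phase, unless something else is named, and a barrier is counted from the separated molecules. The blind forecast that the substituted carbon at oxygen path would have the lower barrier does not hold: the barrier in electronic energy above the separated molecules at ωB97M-V/def2-TZVP//B3LYP-D3(BJ)/def2-SVP in the gas phase on the substituted carbon at nitrogen path, 27.8 kcal/mol, and that on the substituted carbon at oxygen path, 27.9 kcal/mol, are about the same.

I go on to the geometries. At each transition state the reacting atoms form a ring of five atoms, and the ester carbonyl group is s-trans to the C3-C7 double bond. I want bond orders as well. The bond orders are of Wiberg's kind, in the IAO basis, at B3LYP-D3(BJ)/def2-SVP.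

I begin with the substituted carbon at nitrogen path. The saddle point shows lengths of 1.99 Å for O8-C3 and 2.06 Å for N5-C7 at the transition state of the substituted carbon at nitrogen path. The forecaster's guess that this path would put the short bond at the carbon with two substituents does not hold. O8-C3 stands at 42% of its change in bond order, and N5-C7 stands at 41% of its change in bond order.

I turn to the substituted carbon at oxygen path. Its saddle point shows lengths of 2.13 Å for O8-C7 and 1.93 Å for N5-C3 at the transition state of the substituted carbon at oxygen path. O8-C7 stands at 32% of its change in bond order, and N5-C3 stands at 49% of its change in bond order.

I place both saddle points along their paths. The transition state is central in both paths.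

I set the two barriers side by side. The barrier in electronic energy above the separated molecules at ωB97M-V/def2-TZVP//B3LYP-D3(BJ)/def2-SVP in the gas phase of the substituted carbon at oxygen path and that of the substituted carbon at nitrogen path lie 0.1 kcal/mol apart, which counts as about the same. The substituted carbon at nitrogen path and the substituted carbon at oxygen path lie too close to name a winner.

Next I look at the two rings themselves. The reaction energy in electronic energy between the separate, relaxed molecules of the two sides at ωB97M-V/def2-TZVP//B3LYP-D3(BJ)/def2-SVP in the gas phase on the substituted carbon at nitrogen path, -9.5 kcal/mol, is higher than that on the substituted carbon at oxygen path, -11.6 kcal/mol.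

I finish with the barriers at the level of the geometries. The barrier in electronic energy above the separated molecules at B3LYP-D3(BJ)/def2-SVP in the gas phase on the substituted carbon at nitrogen path, 23.1 kcal/mol, and that on the substituted carbon at oxygen path, 22.4 kcal/mol, are about the same.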